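`Clc1cccc([C@@H:2]([F:8])[CH2:9][SiH3:6])c1`

Note to self: read the drawing before touching any number. C2 carries F8, a hydrogen and a meta-chlorophenyl ring. Its neighbour C9 is a methylene, and that methylene carries the silyl group at Si6. Fluorine and silicon therefore sit on adjacent carbons. The step as drawn is `Clc1cccc([C@@H:2]([F:8])[CH2:9][SiH3:6])c1>>[F:8][SiH3:6].Clc1cccc([CH:2]=[CH2:9])c1`. The step drawn here, read from left to right, is a four-centre beta-elimination of a 2-substituted ethylsilane. Comparing the two sides, Si6-F8 forms, Si6-C9 breaks and C2-F8 breaks, and C9-C2 rises to a double bond. The silicon leaves with the fluorine as one small molecule, and the chlorine stays on the ring.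

From the structures one would expect F8 to swing over to Si6 in one motion through a four-membered arrangement. The forecaster reasoned that the bond exchange should put the products below the reactant. It pictured a silicon-fluorine bond and a conjugated carbon-carbon pi bond paid for by a carbon-fluorine bond and a silicon-carbon bond. The forecaster expected the barrier to be set by the four-centre transition state with fluorine bridging C2 and Si6. It argued that silicon should accept a bridging fluorine readily. It also reasoned that the aryl ring should stabilise positive character developing at C2. The meta-chloro group would raise the barrier only marginally.

Now the energy convention for these notes: the level is ωB97M-V/def2-TZVP//B3LYP-D3(BJ)/def2-SVP in the gas phase, the energies are given in electronic energy and a barrier is counted from the reactant at its lowest located minimum, unless something else is named. Bare electronic energy is the start of the ladder, and the saddle point presents a barrier that comes to 31.0 kcal/mol above the reactant at its lowest located minimum, in electronic energy at ωB97M-V/def2-TZVP//B3LYP-D3(BJ)/def2-SVP in the gas phase. The blind forecast of 33.0 kcal/mol for the barrier in electronic energy above the reactant at its lowest located minimum at ωB97M-V/def2-TZVP//B3LYP-D3(BJ)/def2-SVP in the gas phase turned out 2.0 kcal/mol too high, which counts as a hit.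

Up the ladder, one rung at a time. The next rung holds a barrier that comes to 29.5 kcal/mol above the reactant at its lowest located minimum, in electronic energy with zero-point energy at ωB97M-V/def2-TZVP//B3LYP-D3(BJ)/def2-SVP in the gas phase. Thermal terms then give a barrier that comes to 29.4 kcal/mol above the reactant at its lowest located minimum, in enthalpy at ωB97M-V/def2-TZVP//B3LYP-D3(BJ)/def2-SVP in the gas phase. The free-energy rung has a barrier that comes to 29.8 kcal/mol above the reactant at its lowest located minimum, in free energy (harmonic, 1 atm) at ωB97M-V/def2-TZVP//B3LYP-D3(BJ)/def2-SVP in the gas phase. Switching the treatment of the soft vibrations gives a barrier that comes to 29.8 kcal/mol above the reactant at its lowest located minimum, in free energy (low modes after Grimme, 1 atm) at ωB97M-V/def2-TZVP//B3LYP-D3(BJ)/def2-SVP in the gas phase.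

The standard state of a free energy says at what reference pressure or concentration each species is counted, and for dissolved species that reference is a concentration. Switching the reference gives a barrier that comes to 29.8 kcal/mol above the reactant at its lowest located minimum, in free energy (harmonic, 1 M) at ωB97M-V/def2-TZVP//B3LYP-D3(BJ)/def2-SVP in the gas phase. The last rung shows a barrier that comes to 29.8 kcal/mol above the reactant at its lowest located minimum, in free energy (low modes after Grimme, 1 M) at ωB97M-V/def2-TZVP//B3LYP-D3(BJ)/def2-SVP in the gas phase.

Now where the step leads. The path closes on a reaction energy that comes to -18.5 kcal/mol between the minima at the two ends of the path, in electronic energy at ωB97M-V/def2-TZVP//B3LYP-D3(BJ)/def2-SVP in the gas phase. The geometry method gives a reaction energy that comes to -15.4 kcal/mol between the minima at the two ends of the path, in electronic energy at B3LYP-D3(BJ)/def2-SVP in the gas phase. Pulling the products apart gives a reaction energy that comes to -14.1 kcal/mol between the separate, relaxed molecules of the two sides, in electronic energy at ωB97M-V/def2-TZVP//B3LYP-D3(BJ)/def2-SVP in the gas phase. The blind forecast of -15.0 kcal/mol for the reaction energy in electronic energy between the separate, relaxed molecules of the two sides at ωB97M-V/def2-TZVP//B3LYP-D3(BJ)/def2-SVP in the gas phase turned out 0.9 kcal/mol too low, which counts as a hit.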